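Student: What happens to the four-membered ring in this molecule when it opens, and what barrier does the step have?

Tutor: Take the drawing as it stands, `Clc1ccccc1[C@@H:3]1[CH:6]=[CH:9][O:1]1>>Clc1ccccc1/[CH:3]=[CH:6]/[CH:9]=[O:1]`: C3 bears one hydrogen and an aryl group, a benzene ring with a chlorine on the carbon next to the one joined to C3; C6 and C9 each bear one hydrogen; O1 bears nothing beyond its two ring bonds. The step drawn here, read from left to right, is a four-electron ring opening of a 2H-oxete.

Let us go round the left-hand molecule. It is a ring of four atoms, O1, C3, C6 and C9, with one oxygen among them. O1 is joined to C3 by a single bond, C3 to C6 by a single bond, C6 to C9 by a double bond, and C9 back to O1 by a single bond. So C9 is a carbon of the double bond that also carries the ring oxygen, and C3 is the one saturated carbon of the ring. C3 has four different neighbours, and the drawing fixes its configuration as one of two mirror forms. The chlorine stands on the aryl ring, outside the ring of four, and no bond to it changes.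

Now the changes. The one bond that breaks is O1-C3, and it has the aryl-bearing carbon at one end. C9-C6 drops to a single bond. C6-C3 rises to a double bond. O1-C9 rises to a double bond. No new bond joins two atoms that were apart.

What is new in the right-hand molecule is an open chain: C9 now bears a carbonyl oxygen and a hydrogen, which makes it an aldehyde, and C3 bears the aryl group and a hydrogen on a double bond to C6, drawn trans.

In this class one molecule passes through the saddle point; level, geometries and harmonic frequencies: B3LYP-D3(BJ)/def2-SVP; an ideal gas, 298.15 K, 1 atm; barriers count from the reactant at its lowest located minimum. Added here are the changes in zero-point energy and thermal enthalpy and the entropy term, which is minus the temperature times the change in entropy. A correction of -1.4 kcal/mol leads from 18.5 kcal/mol in electronic energy to 17.1 kcal/mol in free energy. By itself the entropy term is -0.1 kcal/mol: on one molecule's way to the saddle point, translation and nearly all rotation stay as they were. 212 reactions counted for the class: a median correction of -1.9 kcal/mol, four in five between -2.6 kcal/mol and -1.0 kcal/mol; here it lies inside that range. For a further reaction of the class: its electronic barrier less 1.9 kcal/mol, margin 0.9 kcal/mol: enough in at least four of five counted reactions. What the median correction gives here, 16.6 kcal/mol, misses the computed 17.1 kcal/mol by 0.5 kcal/mol: inside the margin.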